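`C[Si](C)(C)/[CH:9]=[CH:7]/[CH2:6][B:2](F)F`

A: Boron B2 carries two fluorines and sits on the methylene carbon C6, and the trimethylsilyl group sits on C9, at the other end of the C7-C9 double bond: `C[Si](C)(C)/[CH:9]=[CH:7]/[CH2:6][B:2](F)F>>C[Si](C)(C)[C@H:9]([CH:7]=[CH2:6])[B:2](F)F`.

B: What has to change between the two sides?

A: B2-C9 forms and B2-C6 breaks. C6-C7 rises to a double bond, and C7-C9 drops to a single bond. C9 then carries the silyl group and the boryl group on the same carbon. As drawn, from left to right, this step is a 1,3-borotropic shift of an allylboron compound.

B: Before any numbers, what would one expect from these structures?

A: The forecaster pictured boron using its empty p orbital to reach across the allyl unit. It thought the boron would bridge C6 and C9 in one cyclic transition state.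

B: And the height?

A: The forecaster reasoned that the two fluorines would donate lone-pair density into that p orbital. It argued that this donation would blunt the Lewis acidity behind the shift and raise the barrier. The allyl assistance should pull the other way, and the forecaster judged the balance of the two to give its figure for the barrier.

B: The shape of the path?

A: It reasoned that breaking at C6 and forming at C9 would be coupled through the same p orbital and the same allyl pi system. The two bonds should therefore change together, and the path should run in one stage through one transition state. That transition state should sit near the middle of the path.

B: Then to the path. On what terms?

A: Throughout, the level is B3LYP-D3(BJ)/def2-SVP in the gas phase and the energies are given in electronic energy, unless something else is named; a barrier is counted from the minimum at the reactant end of the path. The bond orders are of Wiberg's kind, in the IAO basis.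

B: Which atoms do we watch?

A: B2, with C9 and C6 as its two partners in the change. 1% into the stretch of the path in which the bonds change, the electronic energy at B3LYP-D3(BJ)/def2-SVP in the gas phase stands at 11.1 kcal/mol above the minimum at the reactant end of the path; B2-C9 is 2.53 Å long (bond order 0.10), B2-C6 is 1.57 Å long (0.93).

B: Where does the transition state lie?

A: The transition state lies at 44% of the stretch of the path in which the bonds change.

B: How far have the bond changes come there?

A: The blind forecast that the transition state would be central holds: judged by how far the bond changes have come at the transition state, 49% on average (under 40% early, over 60% late), the transition state is central; the per cent of the stretch says where it lies on the way, which is another measure.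

B: At what point does each of B2-C9 and B2-C6 reach half of its change?

A: B2-C9 reaches half of its change at 43% of the stretch of the path in which the bonds change. B2-C6 reaches half of its change at 46% of that stretch. On the sequence: the blind forecast that the two bonds would change together along the path is left without a verdict here.

B: And the profile as a whole?

A: The forecast that the path would run in one stage holds: the path runs in one stage.

B: How high is the transition state?

A: The calculation arrives at a barrier in electronic energy above the minimum at the reactant end of the path at ωB97M-V/def2-TZVP//B3LYP-D3(BJ)/def2-SVP in the gas phase that comes to 28.6 kcal/mol. The path itself has a barrier in electronic energy above the minimum at the reactant end of the path at B3LYP-D3(BJ)/def2-SVP in the gas phase that comes to 29.1 kcal/mol. The blind forecast of 18.0 kcal/mol for the barrier in electronic energy above the minimum at the reactant end of the path at B3LYP-D3(BJ)/def2-SVP in the gas phase came out 11.1 kcal/mol too low.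

B: What do B2-C9 and B2-C6 look like near the close of the stretch?

A: 97% into the stretch of the path in which the bonds change, the electronic energy at B3LYP-D3(BJ)/def2-SVP in the gas phase stands at 5.2 kcal/mol above the minimum at the reactant end of the path; B2-C9 is 1.56 Å long (bond order 0.95), B2-C6 is 2.70 Å long (0.06). At 97% of that stretch the path is not yet at its end: the energy there lies 9.6 kcal/mol above the minimum at the product end of the path. The step carries a -4.4 kcal/mol reaction energy in electronic energy between the minima at the two ends of the path at B3LYP-D3(BJ)/def2-SVP in the gas phase.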